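How high is the barrier of the step below, and how far does that number differ from level to level?

At the saddle point of `CC(=O)[C:9]([CH:6]=[CH2:3])=[CH2:1].Clc1ccccc1[CH:8]=[O:7]>>CC(=O)[C:9]1=[CH:6][CH2:3][C@H:8](c2ccccc2Cl)[O:7][CH2:1]1`, the reacting atoms form a ring of six: C1, C9, C6 and C3 from one molecule, C8 and O7 from the other. As drawn, from left to right, this step is a hetero-Diels-Alder reaction of a diene with a heterodienophile.

Reading the two sides as drawn, C3-C8 and C1-O7 are the two new bonds. C6-C9 rises to a double bond, while C3-C6 and C9-C1 drop to single bonds. C8-O7 drops to a single bond as well. The acetyl group stays on C9, and the chlorinated phenyl ring stays on C8. The product `CC(=O)[C:9]1=[CH:6][CH2:3][C@H:8](c2ccccc2Cl)[O:7][CH2:1]1` is a six-membered ring that holds O7.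

The saddle point and the minima on both sides were optimised at B3LYP-D3(BJ)/def2-SVP. The levels PBE0-D3(BJ)/def2-TZVP and ωB97M-V/def2-TZVP are single points on those geometries. How high is the barrier at the geometry's own level? What do the two single points give? And what is the energy of the whole step at each level?

Unless something else is named, barriers are counted from the separated molecules and given in electronic energy, in the gas phase, at B3LYP-D3(BJ)/def2-SVP. For the geometry's own level, the calculation gives a barrier of 14.2 kcal/mol above the separated molecules, in electronic energy at B3LYP-D3(BJ)/def2-SVP in the gas phase. The next single point yields a barrier of 14.0 kcal/mol above the separated molecules, in electronic energy at PBE0-D3(BJ)/def2-TZVP//B3LYP-D3(BJ)/def2-SVP in the gas phase. The remaining one yields a barrier of 19.7 kcal/mol above the separated molecules, in electronic energy at ωB97M-V/def2-TZVP//B3LYP-D3(BJ)/def2-SVP in the gas phase.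

Now the whole step, from the two reactants to the ring. The geometry's own level gives a -30.2 kcal/mol reaction energy between the separate, relaxed molecules of the two sides, in electronic energy at B3LYP-D3(BJ)/def2-SVP in the gas phase. The next single point gives a -34.6 kcal/mol reaction energy between the separate, relaxed molecules of the two sides, in electronic energy at PBE0-D3(BJ)/def2-TZVP//B3LYP-D3(BJ)/def2-SVP in the gas phase. The remaining one gives a -31.9 kcal/mol reaction energy between the separate, relaxed molecules of the two sides, in electronic energy at ωB97M-V/def2-TZVP//B3LYP-D3(BJ)/def2-SVP in the gas phase.

What separates each barrier from the one at the geometry's own level? Taking the levels in the same order, from B3LYP-D3(BJ)/def2-SVP to PBE0-D3(BJ)/def2-TZVP//B3LYP-D3(BJ)/def2-SVP the barrier, counted from the separated molecules, moves by 0.2 kcal/mol: the two values count as about the same; both barriers are in electronic energy in the gas phase. Then, from B3LYP-D3(BJ)/def2-SVP to ωB97M-V/def2-TZVP//B3LYP-D3(BJ)/def2-SVP the barrier, counted from the separated molecules, rises by 5.5 kcal/mol; both barriers are in electronic energy in the gas phase.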